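The azide `COC[N:1]=[N+:5]=[N-:7]` is a chain of three nitrogen atoms, N1, N5 and N7. A methoxymethyl group sits on N1, so that atom is joined to a methylene carbon that carries the ether oxygen. N5 stands in the middle of the chain, and N7 at its other end has no substituent. The alkene `C[C:8](C1CC1)=[CH2:4]` has two unlike ends. C4 is a bare methylene end, with two hydrogens and no other group. C8 carries a methyl group and a cyclopropyl group, and so has no hydrogen of its own.

The step as drawn is `COC[N:1]=[N+:5]=[N-:7].C[C:8](C1CC1)=[CH2:4]>>COC[N:1]1[N:5]=[N:7][CH2:4][C@:8]1(C)C1CC1`. As drawn, from left to right, this step is a 1,3-dipolar cycloaddition of an azide to an alkene.

Two bonds form: N1-C8 joins the substituted nitrogen end to the substituted alkene carbon, and N7-C4 joins the bare nitrogen end to the methylene end. In the drawing, N1-N5 and C8-C4 each drops to a single bond. The product `COC[N:1]1[N:5]=[N:7][CH2:4][C@:8]1(C)C1CC1` contains a ring of five atoms. In that ring C8 bears the methyl and cyclopropyl groups, N1 bears the methoxymethyl group, and C4 is a ring methylene. What the drawing leaves open is where the transition state lies on the path and how high it stands.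

Energies now enter the discussion, and energies are given in electronic energy at B3LYP-D3(BJ)/def2-SVP in the gas phase and a barrier is counted from the complex of the two partners, unless something else is named. For the bonds, by bond order is meant the Wiberg bond order in the IAO basis.

Where on the path, then, does the transition state lie? The transition state is reached at 44% of the stretch of the path in which the bonds change. How high does it stand? The calculation arrives at a 19.5 kcal/mol barrier in electronic energy above the complex of the two partners at B3LYP-D3(BJ)/def2-SVP in the gas phase. Beside that value stands a 25.1 kcal/mol barrier in electronic energy above the complex of the two partners at ωB97M-V/def2-TZVP//B3LYP-D3(BJ)/def2-SVP in the gas phase. How far have the forming bonds come in bond order at the transition state? At the transition state the two forming bonds stand, on average, at 35% of their change in bond order; under 40% counts as early and over 60% as late, so it is early; the per cent of the stretch measures something else, the place on the way. Along the path the bonds change in one stage.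

Following the path onward, the atoms to watch are N1 with C8 and N7 with C4. 49% into the stretch of the path in which the bonds change, the electronic energy at B3LYP-D3(BJ)/def2-SVP in the gas phase stands at 19.1 kcal/mol above the complex of the two partners; N1-C8 is 2.16 Å long (bond order 0.33), N7-C4 is 2.01 Å long (0.48). Then N1-C8 and N7-C4 are the bonds to read again. 97% into that stretch the energy stands at -8.2 kcal/mol; N1-C8 is 1.67 Å long (bond order 0.83), N7-C4 is 1.51 Å long (0.97). The path goes on beyond the point at 97% of that stretch: the energy there is still 11.6 kcal/mol above the minimum at the product end of the path. The calculation finds a -19.8 kcal/mol reaction energy in electronic energy between the minima at the two ends of the path at B3LYP-D3(BJ)/def2-SVP in the gas phase.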